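`CC[C:7]1=[CH:8][CH2:6][S:10](=O)(=O)[CH2:9][CH:1]=[C:2]1C>>CC/[C:7]([CH:8]=[CH2:6])=[C:2](\C)[CH:1]=[CH2:9].O=[S:10]=O`

`CCOC(=O)[C:7]1=[CH:8][CH2:6][S:10](=O)(=O)[CH2:9][CH:1]=[C:2]1C>>CCOC(=O)/[C:7]([CH:8]=[CH2:6])=[C:2](\C)[CH:1]=[CH2:9].O=[S:10]=O`

The two reactions shown share their class: either one, taken from left to right as drawn, is a cheletropic loss of sulfur dioxide from a 2,7-dihydrothiepine 1,1-dioxide to a hexa-1,3,5-triene whose middle double bond is cis along the chain.

Both reactions start from a seven-membered ring of six carbon atoms and one sulfur atom, S10, which carries two oxygen atoms and is bonded to the methylene carbons C6 and C9. This ring molecule stands alone on the left-hand side of each reaction. On the right-hand side stand two molecules: an open-chain triene and sulfur dioxide, whose sulfur is S10. Two bonds break, C6-S10 and C9-S10, and on the right-hand side S10 is bonded to no carbon atom. The six carbon atoms of the ring now form a chain in the order C6, C8, C7, C2, C1, C9. Within it, C6-C8, C7-C2 and C1-C9 each rises to a double bond, while C8-C7 and C2-C1 each drops to a single bond.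

The one group that is changed stands on C7: an ethyl group in the ethyl member, and in the ethoxycarbonyl member an ethoxycarbonyl group, bonded through its carbonyl carbon. On the left-hand side, C7 is an atom of the ring double bond C8-C7, so the group sits on an atom whose bonds change. C7 belongs to neither broken bond: C8 separates it from C6, and C2 and C1 separate it from C9. On the right-hand side the group sits on C7 of the middle double bond of the triene, C7-C2.

Lower means further towards the negative; at 1.0 kcal/mol or less apart, two reaction energies are too close to call; for both members the reaction energy is taken between the separate, relaxed molecules of the two sides, right-hand side less left-hand side; reactants and products keep the structures optimised at B3LYP-D3(BJ)/def2-SVP, where their harmonic frequencies are computed as well; only the kind of energy changes; level and medium stay B3LYP-D3(BJ)/def2-SVP and the gas phase; the conditions behind a free energy are an ideal gas at 1 atm for each molecule, and 298.15 K; both reactions split one molecule into two; the entropy gained with the new free motion enters only the free energy, with a minus sign.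

The ethyl member has a reaction energy of 17.1 kcal/mol in electronic energy, the ethoxycarbonyl member one of 18.5 kcal/mol; the ethyl member's reaction energy is the lower of the two, by 1.4 kcal/mol.

In free energy the ethyl member shows a reaction energy of -0.5 kcal/mol, the ethoxycarbonyl member one of 0.5 kcal/mol; neither is named as the lower, since 1.0 kcal/mol is too close to call.

Run the ethoxycarbonyl member's reaction forwards and the ethyl member's backwards, on paper: the energy of that exchange is the ethoxycarbonyl member's reaction energy less the ethyl member's.

On going from electronic energy to free energy the reaction energy of the ethyl member shifts by -17.6 kcal/mol, the one of the ethoxycarbonyl member by -18.0 kcal/mol; that takes the difference from +1.4 kcal/mol to +1.0 kcal/mol: a change of 0.4 kcal/mol.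

For 128 pairs from 92 reactions of the class, a reaction energy shifts by 17.9 kcal/mol in the median, a difference by 0.3 kcal/mol (sizes only); eight in ten differences change by 0.7 kcal/mol at most; 82 pairs can be ranked in electronic energy, and in free energy the ranking is unchanged in 75, reversed in none and lost, as too close, in 7; this pair was itself counted.

Given a further pair from this class, take the difference in free energy to be its value in electronic energy: within 0.7 kcal/mol of that value eight times out of ten; in 75 of the 82 ranked pairs the lower member stays the same; for a single reaction energy the median shift is 17.9 kcal/mol, two times the difference's 0.3 kcal/mol or more; what is measured is the change of the kind of energy, not the error of the harmonic treatment.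

This pair's own difference changes by 0.4 kcal/mol between the two settings, within the rule's 0.7 kcal/mol; and a ranking is possible in electronic energy (the ethyl member lower) but not in free energy.

How often such an estimate holds was counted on some computed cases of the class; for further cases it may hold less often.

With the geometries unchanged, a better level, ωB97M-V/def2-TZVP, gives electronic reaction energies of +25.8 kcal/mol for the ethyl member and +25.8 kcal/mol for the ethoxycarbonyl member. By those values the two reaction energies are too close to rank. In free energy the same shift makes +8.2 kcal/mol for the ethyl member, which is uphill, not downhill.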